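Bonds to account for: in `N#Cc1ccc(-[n:6]2[n:1][c:3](-c3ccccc3)[o:7][c:9]2=O)cc1>>N#Cc1ccc([N-:6][N+:1]#[C:3]c2ccccc2)cc1.O=[C:9]=[O:7]`, the two that have to break are C3-O7 and N6-C9. As drawn, from left to right, this step is a loss of carbon dioxide from a 1,3,4-oxadiazol-2(3H)-one to a nitrile imine. Note to self: the other two changes are in bonds that already exist, C9-O7 and C3-N1, and no bond forms between atoms that start apart.

The reactant, with its labels, is `N#Cc1ccc(-[n:6]2[n:1][c:3](-c3ccccc3)[o:7][c:9]2=O)cc1`. Its core is one five-membered ring; going round it gives N6, N1, C3, O7, C9, then back to N6. That makes two nitrogens side by side, two carbons and one oxygen. N1 is double-bonded to C3 as drawn and carries no substituent. C3 carries a plain phenyl ring and is singly bonded to O7. O7 is the ring oxygen, bridging C3 and C9. C9 is a carbonyl carbon: besides O7 and N6 it holds an unlabelled oxygen outside the ring, and that oxygen stays on it. N6 carries a phenyl ring with a cyano group para to the nitrogen. The reactant has no formal charges as drawn.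

Cutting C3-O7 and N6-C9 opens the ring and splits it into two fragments. One is `O=[C:9]=[O:7]`: C9 with its two oxygens, where C9-O7 rises to a double bond. The other is the open chain `N#Cc1ccc([N-:6][N+:1]#[C:3]c2ccccc2)cc1`, whose new features are a triple bond at C3-N1, a positive formal charge on N1 and a negative formal charge on N6. The bond between the two nitrogens stays in place, and each aryl ring stays on its atom. On geometries from B3LYP-D3(BJ)/def2-SVP throughout: electronic energies in the gas phase, with barriers from the reactant at its lowest located minimum. +0.6 kcal/mol: by so much this step's barrier moves from M06-2X/def2-TZVP, 58.5 kcal/mol, to ωB97M-V/def2-TZVP, 59.1 kcal/mol. Over 54 steps of the class, computed alike, that change has a median of +0.7 kcal/mol; its middle eight tenths run from +0.5 kcal/mol to +1.4 kcal/mol: this step lies inside that span. A next step of this class computed alike: its barrier at M06-2X/def2-TZVP plus the class's median, give or take 0.7 kcal/mol, is what to expect at ωB97M-V/def2-TZVP: it held in eight of ten or more of these steps. On this step itself 58.5 kcal/mol with the median added gives 59.2 kcal/mol, 0.1 kcal/mol from the 59.1 kcal/mol at ωB97M-V/def2-TZVP: within that allowance; taken as it is, the barrier at M06-2X/def2-TZVP misses that at ωB97M-V/def2-TZVP by 0.6 kcal/mol; this step is itself among the 54 steps counted.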